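Reacting atoms and their groups, straight off the drawing: `[CH:1]#[N+:8][CH2-:5].CO/[CH:3]=[CH:2]/C#N>>CO[C@H:3]1[CH2:5][N:8]=[CH:1][C@@H:2]1C#N`. The step drawn here, read from left to right, is a 1,3-dipolar cycloaddition of a nitrile ylide to an alkene. The ylide `[CH:1]#[N+:8][CH2-:5]` has hydrogens as its only substituents: C1 carries one and C5 carries two, with the formal positive charge on N8 and the formal negative charge on C5. The alkene `CO/[CH:3]=[CH:2]/C#N` is unsymmetrical: C3 bears a methoxy group and C2 a cyano group, and these two groups stand trans across C2-C3. The product `CO[C@H:3]1[CH2:5][N:8]=[CH:1][C@@H:2]1C#N` is a single molecule with a five-membered ring of C1, C2, C3, C5 and N8. Two bonds form: C1-C2 forms at the cyano-bearing carbon, and C5-C3 forms at the methoxy-bearing carbon. C2-C3 drops to a single bond. The triple bond of the ylide appears in the ring as a carbon-nitrogen double bond, and the product carries no formal charges. C2 and C3 are stereocentres in the product as drawn. A reaction energy here is the product side's energy less the reactant side's, taken between the separate, relaxed molecules of the two sides; the class is one in which two molecules become one; energies, geometries and harmonic frequencies alike come from B3LYP-D3(BJ)/def2-SVP, gas phase. This step's reaction energy: -59.9 kcal/mol in electronic energy, -54.4 kcal/mol with zero-point energy; the correction is +5.5 kcal/mol. Every vibration keeps some energy even at absolute zero, its zero-point energy; where two molecules join, part of their translation and rotation turns into new vibrations, which add to the product side's zero-point energy. Over all 22,029 computed steps in which two molecules become one, whatever their class, none larger than 28 non-hydrogen atoms, around a median of +4.5 kcal/mol, four in five of the corrections lie from +3.4 kcal/mol to +5.6 kcal/mol; without a class to go by, the estimate is the electronic reaction energy plus 4.5 kcal/mol, give or take 1.1 kcal/mol. That margin comes from the classes counted, most of them cycloadditions, and holds less often outside them. Counting this class alone, 262 steps give a median correction of +6.1 kcal/mol, four in five between +5.6 kcal/mol and +6.6 kcal/mol; this step lies under that range. The reaction energy with zero-point energy of a further step of this class is estimated by its electronic reaction energy plus 6.1 kcal/mol, the margin being 0.5 kcal/mol (how far that range reaches from its median); both margins are on the correction between the two kinds of energy, neither on the level's own error. On this step, by the count of molecules alone, -59.9 kcal/mol plus 4.5 kcal/mol gives -55.4 kcal/mol, 1.0 kcal/mol from the computed -54.4 kcal/mol: inside the count's margin of 1.1 kcal/mol. With the class's median instead, -59.9 kcal/mol plus 6.1 kcal/mol makes -53.8 kcal/mol, 0.6 kcal/mol away from the computed -54.4 kcal/mol, outside the class's margin of 0.5 kcal/mol; here the class's rule comes nearer. With the geometries unchanged, a better level, ωB97M-V/def2-TZVP, gives this step an electronic reaction energy of -68.0 kcal/mol.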